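Put the step in front of you: `COC(=O)c1ccc([C@@H:3]2[CH:1]=[CH:5][CH2:4][S@:7](=O)[O:8]2)cc1>>COC(=O)c1ccc(/[CH:3]=[CH:1]\[CH:5]=[CH2:4])cc1.O=[S:7]=[O:8]`. Which groups sit on the reacting atoms? Start at C3. It carries one hydrogen, the ring oxygen O8, the alkene carbon C1 and a benzene ring, and that benzene ring bears a methyl ester group at the position opposite C3. Next to C3 stands C1, which holds one hydrogen and is drawn with a double bond to C5, and C5 holds one hydrogen as well. Then comes C4, a methylene carbon joined to C5 and to S7. And the sulfur? S7 stands between C4 and O8 and carries a further oxygen of its own, drawn with a double bond. Walk around the ring of the left-hand molecule and you pass C3, C1, C5, C4, S7 and O8, so you have counted a six-membered ring. C3 and S7 are both drawn as stereocentres. Beyond the aryl group on C3 and the oxygen on S7, you find hydrogens alone on these ring atoms.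

The step drawn here, read from left to right, is a retro-hetero-Diels-Alder loss of sulfur dioxide from a sultine to a diene.

What stands on the right? You have the diene `[CH2:4]=[CH:5]/[CH:1]=[CH:3]\c1ccc(C(=O)OC)cc1` and sulfur dioxide `O=[S:7]=[O:8]`. Which bonds break on the way there? Two of them: C4-S7 breaks, and C3-O8 breaks. Those two cuts open the ring at both sides of the sulfur and oxygen pair, and S7 leaves with O8 and its other oxygen. What becomes of the carbon chain? C3, C1, C5 and C4 stay joined in that order, while their bonds are redrawn. C1-C3 rises to a double bond, C4-C5 rises to a double bond, and C5-C1 drops to a single bond. On the sulfur side, O8-S7 rises to a double bond. Where do the groups end up? The benzene ring and its ester group appear unchanged on the right, with the aryl group still on C3, and the diene is drawn cis about C1-C3. C4 becomes the methylene end of the diene and keeps its two hydrogens. At the saddle point the reacting atoms form a ring of six atoms, and the shape is exo.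

Energies are electronic, at B3LYP-D3(BJ)/def2-SVP in the gas phase, counted from the minimum at the reactant end of the path; how far a bond has come means the share made of its change in Wiberg bond order between the path's two ends. The barrier comes to 18.0 kcal/mol, the reaction energy to +5.6 kcal/mol. The saddle point in numbers: C4-S7 2.26 Å (bond order 0.44) and C3-O8 1.99 Å (bond order 0.38). On the mean the two breaking bonds have come 54% of their way at the saddle point; the 63 steps of its class computed alike show a median of 56%, eight of ten between 52% and 57%: this step lies inside that span. These steps split at their median reaction energy, +7.4 kcal/mol: the less uphill half has its saddle points at a median of 54%, the other half at 56%: in this class the bonds have come less far at the saddle points of the less uphill steps; this step is of the less uphill half. Its class beside two others computed alike, in the order of their median reaction energies; each gives that median and the median of how far the bonds have come at the saddle points: a 1,3-dipolar cycloaddition of a sulfine (a thiocarbonyl oxide) to an alkyne, 524 steps: -57.1 kcal/mol, 30%; a transfer of two hydrogens from an amine borane to a carbonyl group, 148 steps: -16.1 kcal/mol, 38%; this step's class, 63 steps: +7.4 kcal/mol, 56%. On a next step of this step's class allow for 4 points to either side of the class's median: eight of ten or more of its steps lie within that; less far the less uphill that next step is. At the more reliable ωB97M-V/def2-TZVP the median reaction energy for the 1,3-dipolar cycloaddition of a sulfine to an alkyne would be about -49 kcal/mol in place of -57.1 kcal/mol.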